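Which bonds have to be made and broken, by atom label, in `C1COC(/[CH:8]=[CH:6]/[CH2:3][B:4]2OCCO2)O1>>C1COC([C@@H:8]([CH:6]=[CH2:3])[B:4]2OCCO2)O1`?

The step drawn here, read from left to right, is a 1,3-borotropic shift of an allylboron compound.

B4-C8 forms and B4-C3 breaks. C3-C6 rises to a double bond, and C6-C8 drops to a single bond. One bond forms, one breaks, and two others change their order.

What sits at the three reacting carbons in the reactant? C3 is a methylene carbon, joined to B4 and C6 and carrying two hydrogens. C6 carries one hydrogen and shares the double bond with C8. C8 carries one hydrogen and a ring carbon. The double bond is drawn trans, with C3 on C6 and the ring carbon on C8 on opposite sides.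

What surrounds the boron? B4 is a member of a five-membered ring of boron, two oxygens and two carbons. It has three single bonds, two to the ring oxygens and one to C3.

What is the group on C8? It is a second five-membered ring, made of three carbons and two oxygens. The ring carbon joined to C8 stands between the two oxygens and carries one hydrogen.

Does anything else change? No bond of either ring is among those that change, and no hydrogen changes its carbon. Reactant and product are isomers, and neither is drawn with a formal charge.

What is new in the product? C8 is now a stereocentre, bearing hydrogen, B4, C6 and the ring carbon, and it is drawn with one configuration. C3 is now the methylene end of a terminal vinyl group.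

Electronic energies in the gas phase, barriers from the reactant at its lowest located minimum; both levels on geometries from B3LYP-D3(BJ)/def2-SVP.

This step's barrier reads 38.6 kcal/mol at B3LYP-D3(BJ)/def2-SVP and 38.9 kcal/mol at ωB97M-V/def2-TZVP, a move by +0.3 kcal/mol. Among the 87 steps of its class computed alike the median move is -1.5 kcal/mol; between -2.9 kcal/mol and -0.6 kcal/mol lie eight of ten: this step lies over the upper end of that span. A next step of this class computed alike: its barrier at B3LYP-D3(BJ)/def2-SVP plus the class's median, give or take 1.4 kcal/mol, is what to expect at ωB97M-V/def2-TZVP: it held in eight of ten or more of these steps. For this step the sum is 37.1 kcal/mol and the barrier at ωB97M-V/def2-TZVP 38.9 kcal/mol: 1.8 kcal/mol apart, outside the allowance; taken as it is, the barrier at B3LYP-D3(BJ)/def2-SVP misses that at ωB97M-V/def2-TZVP by 0.3 kcal/mol; this step is one of the 87 steps counted.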